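`O=c1o[cH:1][cH:8][cH:3][cH:4]1.C[C:2](c1ccc(F)cc1)=[CH2:5]`

The bonds that have to be made, C4-C2 and C1-C5, join the labelled atoms of `O=c1o[cH:1][cH:8][cH:3][cH:4]1.C[C:2](c1ccc(F)cc1)=[CH2:5]>>C[C@@:2]1(c2ccc(F)cc2)[C@H:4]2C(=O)O[C@H:1]([CH:8]=[CH:3]2)[CH2:5]1`. As drawn, from left to right, this step is a Diels-Alder reaction of a 2-pyrone with an alkene. The molecule on the left is the pyrone, a six-membered ring of five carbons and one oxygen. Its ring oxygen is bonded to C1 and to the carbonyl carbon, and the carbonyl carbon is bonded to C4 on its other side. The chain C1, C8, C3, C4 is the diene unit of the ring, with a hydrogen on each of these carbons and C1 and C4 as its two ends. As drawn, its double bonds are C1-C8 and C3-C4, and C3-C8 is the single bond joining them. The partner is an alkene with its double bond at C2-C5. C2 bears a methyl group and a para-fluorophenyl group; C5 is a methylene end with two hydrogens. C2 is the atom that bonds to C4, beside the carbonyl carbon, and C5 is the atom that bonds to C1, beside the ring oxygen. No bond is drawn as breaking outright; the other changes are changes of order. C3-C8 rises to a double bond, C8-C1 drops to a single bond, C4-C3 drops to a single bond, and C2-C5 drops to a single bond. New in the product is a six-membered carbocycle of C1, C8, C3, C4, C2 and C5, spanned between C1 and C4 by the ester group of the former pyrone, which makes the product a bicyclic lactone. C2 is now a quaternary carbon bearing the methyl and aryl groups, and C1, C2 and C4 are drawn as defined stereocentres. Counted from the separated molecules: electronic energies, gas phase, geometries from B3LYP-D3(BJ)/def2-SVP throughout. This step's barrier reads 19.4 kcal/mol at M06-2X/def2-TZVP and 20.0 kcal/mol at ωB97M-V/def2-TZVP, a move by +0.6 kcal/mol. Its class, 36 steps computed alike, has a median of 0.0 kcal/mol for that change, with eight of ten from -0.4 kcal/mol to +0.5 kcal/mol: this step lies over the upper end of that span. A small median move, 0.0 kcal/mol: what counts on a next step of this class computed alike is the allowance, 0.5 kcal/mol around the barrier at M06-2X/def2-TZVP with the median added: it held in eight of ten or more of these steps. For this step the sum did not come within the allowance: 19.4 kcal/mol, 0.6 kcal/mol from its barrier at ωB97M-V/def2-TZVP; without the median added the miss is 0.6 kcal/mol; this step is itself among the 36 steps counted.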